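`C[C:1]#[N+:4][O-:7].CC/[CH:8]=[CH:6]/C=O`

Two bonds have to be made: C1-C8 forms between the two molecules, and O7-C6 forms at the other end of the same pair. No bond breaks outright. C1-N4 drops to a double bond, and C8-C6 drops to a single bond. The whole change is `C[C:1]#[N+:4][O-:7].CC/[CH:8]=[CH:6]/C=O>>CC[C@H:8]1[C:1](C)=[N:4][O:7][C@@H:6]1C=O`.

One molecule is acetonitrile oxide, `C[C:1]#[N+:4][O-:7]`. Its chain runs from a methyl group to C1, then by a triple bond to N4, then to O7. As drawn, N4 carries a formal positive charge and O7 a formal negative charge. Apart from the methyl group, C1 bears nothing.

The other molecule is a five-carbon enal, `CC/[CH:8]=[CH:6]/C=O`. Its double bond lies between C8 and C6, and each of these two carbons has one hydrogen. C8 bears an ethyl group. C6 bears the formyl group, which makes C6 the alpha carbon of the enal and C8 the beta carbon. The ethyl and formyl groups are drawn trans across the double bond.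

The product is `CC[C@H:8]1[C:1](C)=[N:4][O:7][C@@H:6]1C=O`, an isoxazoline. Its ring has five atoms, running C1, N4, O7, C6, C8 and back to C1. N4 and O7 stay bonded to each other inside this ring, and the formal charges are gone. C1-N4 is the one double bond of the ring. The methyl group ends up on C1, still attached to that double bond. The ethyl group stays on C8 and the formyl group stays on C6, each now on a ring carbon with one hydrogen, and both of these carbons are drawn with a defined configuration. The formyl group itself is drawn unchanged. At the transition state the reacting atoms form a ring of five atoms, and the carbonyl of the formyl group lies s-cis to the reacting C8-C6 double bond.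

40 reactions that we have computed ourselves make up a card of this reaction's class: each, as drawn, a 1,3-dipolar cycloaddition of a nitrile oxide to an alkene, each with a path that joins its two ends; all of them pair a nitrile oxide with an (E)-1,2-disubstituted alkene, come from parent structures in which the group on the nitrile oxide's carbon and the (E) group on the beta carbon of the enal are varied, and have 9 to 11 non-hydrogen atoms in all. A barrier counts from the separated molecules; all energies are electronic, at ωB97M-V/def2-TZVP//B3LYP-D3(BJ)/def2-SVP in the gas phase. The card's median barrier is 11.9 kcal/mol, and eight of ten of its barriers lie between 8.7 kcal/mol and 16.8 kcal/mol. Tried on its own members, each left out in turn, the median of the others misses the calculated barrier by 2.6 kcal/mol on the mean; 45% of these estimates lie within two kcal/mol. The card's estimate for this reaction, made without it, comes to 11.8 kcal/mol. The barrier from the calculation itself is 13.6 kcal/mol. Against the card's middle eight tenths this barrier lies inside the span. The estimate came out 1.8 kcal/mol too low, a miss smaller than the card's mean error of 2.6 kcal/mol. At the saddle point, for C1-C8 eight of ten of the card's reactions have 2.07 Å to 2.26 Å, the card estimates 2.17 Å, and the calculation gives 2.12 Å; for O7-C6 eight of ten of the card's reactions have 2.21 Å to 2.47 Å, the card estimates 2.35 Å, and the calculation gives 2.39 Å. By how far its bonds have changed, this is an early transition state.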